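What sits at the reacting atoms? In `COC(=O)O[CH:7]=[CH2:2]`, C7 carries the oxygen of a methyl carbonate group, and C2 is a bare methylene end. In `C1CC1[C:5](=[O:4])[O:6][OH:10]`, C5 bears the cyclopropyl group and the carbonyl oxygen O4, and a peroxy chain runs from C5 through O6 to O10, which carries H10. The change as drawn is `COC(=O)O[CH:7]=[CH2:2].C1CC1[C:5](=[O:4])[O:6][OH:10]>>COC(=O)O[C@@H:7]1[CH2:2][O:10]1.C1CC1[C:5]([OH:4])=[O:6]`. Read off the two sides, C2-O10, C7-O10 and H10-O4 form, while O10-H10 and O10-O6 break. C2-C7 drops to a single bond, O6-C5 rises to a double bond, and C5-O4 drops to a single bond.

As drawn, from left to right, this step is an epoxidation of an alkene by a peracid (the Prilezhaev reaction).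

How high is the saddle point of this change? And what has to be known before such a height means anything: which kind of energy, and counted from where? The terms come first: barriers are counted from the separated molecules; unless something else is named they are given in electronic energy, in the gas phase, at ωB97M-V/def2-TZVP//B3LYP-D3(BJ)/def2-SVP. On those terms the saddle point stands at a barrier of 28.0 kcal/mol in electronic energy above the separated molecules at ωB97M-V/def2-TZVP//B3LYP-D3(BJ)/def2-SVP in the gas phase.

Does vibration alter that figure? The calculation has a barrier of 28.2 kcal/mol in electronic energy with zero-point energy above the separated molecules at ωB97M-V/def2-TZVP//B3LYP-D3(BJ)/def2-SVP in the gas phase. At the geometry level, the barrier, counted from the separated molecules, moves by 0.2 kcal/mol, which counts as about the same, when electronic energy with zero-point energy takes the place of electronic energy at B3LYP-D3(BJ)/def2-SVP in the gas phase.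

The enthalpy of activation is the difference in enthalpy between the transition state and the starting molecules. For this step it comes to a barrier of 28.0 kcal/mol in enthalpy above the separated molecules at ωB97M-V/def2-TZVP//B3LYP-D3(BJ)/def2-SVP in the gas phase. A check at the geometry level: the barrier, counted from the separated molecules, moves by 0.0 kcal/mol, which counts as about the same, when enthalpy takes the place of electronic energy at B3LYP-D3(BJ)/def2-SVP in the gas phase.

What of free energy? The harmonic treatment brings a barrier of 40.3 kcal/mol in free energy (harmonic, 1 atm) above the separated molecules at ωB97M-V/def2-TZVP//B3LYP-D3(BJ)/def2-SVP in the gas phase. At the geometry level, the barrier, counted from the separated molecules, rises by 12.3 kcal/mol when free energy (harmonic, 1 atm) takes the place of electronic energy at B3LYP-D3(BJ)/def2-SVP in the gas phase.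

Does the handling of the low modes matter? Here the saddle point has a barrier of 41.6 kcal/mol in free energy (low modes after Grimme, 1 atm) above the separated molecules at ωB97M-V/def2-TZVP//B3LYP-D3(BJ)/def2-SVP in the gas phase. The barrier, counted from the separated molecules, rises by 13.6 kcal/mol when free energy (low modes after Grimme, 1 atm) takes the place of electronic energy at B3LYP-D3(BJ)/def2-SVP in the gas phase.

And the standard state? The answer is a barrier of 38.5 kcal/mol in free energy (harmonic, 1 M) above the separated molecules at ωB97M-V/def2-TZVP//B3LYP-D3(BJ)/def2-SVP in the gas phase, beside a barrier of 39.7 kcal/mol in free energy (low modes after Grimme, 1 M) above the separated molecules at ωB97M-V/def2-TZVP//B3LYP-D3(BJ)/def2-SVP in the gas phase.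

Where does the count begin? The two partners can meet in a complex, and that complex offers a zero of its own. From there the saddle point has a barrier of 34.1 kcal/mol in electronic energy above the complex of the two partners at ωB97M-V/def2-TZVP//B3LYP-D3(BJ)/def2-SVP in the gas phase. The same zero gives a barrier of 35.0 kcal/mol in free energy (harmonic, 1 atm) above the complex of the two partners at ωB97M-V/def2-TZVP//B3LYP-D3(BJ)/def2-SVP in the gas phase.

How far apart do the two zeros lie? A sceptic wants that asked at the geometry level too.

Counted from the complex of the two partners the barrier in electronic energy at B3LYP-D3(BJ)/def2-SVP in the gas phase is 11.1 kcal/mol higher than counted from the separated molecules. One caution: in a basis of this size each partner borrows the other's basis functions once the two are close, which lowers the complex and the transition state by a few kcal/mol against the separated molecules (basis-set superposition).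

Where does the step lead?

The path ends with a -47.8 kcal/mol reaction energy in electronic energy between the minima at the two ends of the path at ωB97M-V/def2-TZVP//B3LYP-D3(BJ)/def2-SVP in the gas phase.

The calculation has a -45.6 kcal/mol reaction energy in electronic energy between the minima at the two ends of the path at B3LYP-D3(BJ)/def2-SVP in the gas phase.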